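`CC(=O)[N-:4][N+:8](C)=[CH2:7].c1coc(C[C:1]#[CH:6])n1`

Notes to self, structures first. In the first molecule, C7 is a bare methylene end on N8. N8 carries a methyl group and the formal plus charge. Its neighbour N4 has the formal minus charge and bears an acetyl group. In the second molecule, C6 is the terminal alkyne carbon with its hydrogen. C1 carries a methylene that links it to an oxazole ring.

As drawn: `CC(=O)[N-:4][N+:8](C)=[CH2:7].c1coc(C[C:1]#[CH:6])n1>>CC(=O)[N:4]1[N:8](C)[CH2:7][CH:6]=[C:1]1Cc1ncco1`.

As drawn, from left to right, this step is a 1,3-dipolar cycloaddition of an azomethine imine to an alkyne.

Two bonds form, C7-C6 and N4-C1. The product holds a five-membered ring. C7-N8 drops to a single bond. C6-C1 is drawn triple on the left and double on the right.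

The forecaster reasoned that the unsubstituted methylene end should make the dipole reactive. It reasoned that the acetyl group on N4 would stabilise the dipole and push the barrier up somewhat. It also expected the alkyne to react less readily than an electron-poor alkene, because its linear framework would have to bend. For the energy of the whole step, the forecaster reasoned that two sigma bonds would replace two pi bonds, one of them the weaker second pi bond of the triple bond. It expected the dipole's charge separation to vanish and a conjugated unit to remain in the product. It concluded that the step should be strongly exothermic.

Now for numbers. For everything below, unless something else is named, an energy here is an electronic energy at ωB97M-V/def2-TZVP on geometries from B3LYP-D3(BJ)/def2-SVP in the gas phase and a barrier is counted from the separated molecules.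

The calculation gives a barrier of 10.3 kcal/mol at ωB97M-V/def2-TZVP//B3LYP-D3(BJ)/def2-SVP in the gas phase, in electronic energy, above the separated molecules. Turning to the height of the step, the blind forecast of 16.0 kcal/mol for the barrier in electronic energy above the separated molecules at ωB97M-V/def2-TZVP//B3LYP-D3(BJ)/def2-SVP in the gas phase turned out 5.7 kcal/mol too high.

Next, the other kinds of energy for the same saddle point. With zero-point energy in place, the step shows a barrier of 11.5 kcal/mol at ωB97M-V/def2-TZVP//B3LYP-D3(BJ)/def2-SVP in the gas phase, in electronic energy with zero-point energy, above the separated molecules. Looking at that shift alone, going from electronic energy to electronic energy with zero-point energy at B3LYP-D3(BJ)/def2-SVP in the gas phase raises the barrier, counted from the separated molecules, by 1.2 kcal/mol. In enthalpy, the step has a barrier of 10.9 kcal/mol at ωB97M-V/def2-TZVP//B3LYP-D3(BJ)/def2-SVP in the gas phase, in enthalpy, above the separated molecules.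

The free energy of activation is the Gibbs free energy difference between the saddle point and the starting molecules, the quantity that enters the rate constant in transition state theory.

The harmonic treatment yields a barrier of 25.7 kcal/mol at ωB97M-V/def2-TZVP//B3LYP-D3(BJ)/def2-SVP in the gas phase, in free energy (harmonic, 1 atm), above the separated molecules. For the shift itself, going from electronic energy to free energy (harmonic, 1 atm) at B3LYP-D3(BJ)/def2-SVP in the gas phase raises the barrier, counted from the separated molecules, by 15.4 kcal/mol. With the low modes treated after Grimme, the step has a barrier of 25.8 kcal/mol at ωB97M-V/def2-TZVP//B3LYP-D3(BJ)/def2-SVP in the gas phase, in free energy (low modes after Grimme, 1 atm), above the separated molecules.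

The standard state is the last thing to change. The harmonic treatment now yields a barrier of 23.8 kcal/mol at ωB97M-V/def2-TZVP//B3LYP-D3(BJ)/def2-SVP in the gas phase, in free energy (harmonic, 1 M), above the separated molecules. The Grimme treatment comes out at a barrier of 24.0 kcal/mol at ωB97M-V/def2-TZVP//B3LYP-D3(BJ)/def2-SVP in the gas phase, in free energy (low modes after Grimme, 1 M), above the separated molecules.

Last, where the step leads. The step delivers a reaction energy of -65.2 kcal/mol at ωB97M-V/def2-TZVP//B3LYP-D3(BJ)/def2-SVP in the gas phase, in electronic energy, between the separate, relaxed molecules of the two sides. The blind forecast of -50.0 kcal/mol for the reaction energy in electronic energy between the separate, relaxed molecules of the two sides at ωB97M-V/def2-TZVP//B3LYP-D3(BJ)/def2-SVP in the gas phase turned out 15.2 kcal/mol too high. The path shows a reaction energy of -55.6 kcal/mol at ωB97M-V/def2-TZVP//B3LYP-D3(BJ)/def2-SVP in the gas phase, in electronic energy, between the minima at the two ends of the path. The path also has a reaction energy of -54.1 kcal/mol at B3LYP-D3(BJ)/def2-SVP in the gas phase, in electronic energy, between the minima at the two ends of the path.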